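Student: How high is the barrier when `CC(C)N(C)C(=O)O` falls apart into `CC(C)O` and `CN=C=O`, and what does the transition state look like?

Let me begin with what a forecaster could see of this step, and what was hidden. Visible were the drawn structures, the labelled reaction `C[N:5]([C:6](=O)[OH:1])[CH:2](C)C>>C[CH:2](C)[OH:1].C[N:5]=[C:6]=O`, and the bonds that change. Hidden was every number of the calculation. The drawings say this much. The nitrogen N5 carries a methyl group, the isopropyl carbon C2 and the carboxyl carbon C6, and C6 in turn carries the hydroxyl oxygen O1. In the products C2 sits on O1. The bond C2-O1 forms, C2-N5 breaks and C6-O1 breaks. The reacting atoms O1, C6, N5 and C2 form a ring of four atoms at the transition state.

From this the forecaster reasoned toward a barrier. It reasoned that moving a saturated carbon across a ring of four atoms should be costly. The forecaster argued that some things would ease the cost. It thought that C2, with its two methyl groups, would tolerate positive charge as its bond to nitrogen stretches. It pictured the isopropyl group as cation-like, held between nitrogen and oxygen. The nitrogen fragment was expected to be stabilised as it moves toward the cumulated product. On the lengths, the forecaster reasoned that the oxygen would approach a cation-like C2 only slowly, so that the new bond should still be long at the saddle point. The bond from C6 to O1 was expected to be stretched a good way, since C6 should already be relaxing toward the linear product. The forecaster assumed that both changes would be about midway, so that the saddle point should lie in the middle of the path.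

Now to the geometry of the optimised saddle point, which has a single imaginary frequency of 459i cm-1. The new bond comes out with C2-O1 measuring 2.10 Å at the transition state, against C2-O1 measuring 1.43 Å at the product end of the path. The blind forecast of 2.05 Å for C2-O1 at the transition state is 0.05 Å shorter than the calculated value and counts as a hit. The bond from the isopropyl carbon to nitrogen appears with C2-N5 measuring 1.47 Å at the reactant end of the path and with C2-N5 measuring 2.42 Å at the transition state. The bond that ties the hydroxyl oxygen to the carboxyl carbon is the next to ask about. The calculation finds C6-O1 measuring 1.36 Å at the reactant end of the path and C6-O1 measuring 1.46 Å at the transition state. On that second length, the forecast of 1.90 Å for C6-O1 is 0.44 Å longer than the calculated value.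

Lengths alone do not tell how far each bond has come, and for that we need one convention: by bond order is meant the Wiberg bond order in the IAO basis, by charge the IAO charge, at B3LYP-D3(BJ)/def2-SVP. In these terms C2-N5 stands at 76% of its change in bond order at the transition state, while C2-O1 stands at 31% of its change in bond order. For the third bond, C6-O1 stands at 22% of its change in bond order. Side by side, the bond order of C2-N5 at the transition state, 0.23, is smaller than that of C6-O1, 0.80. The bond N5-C6 within the ring shows a bond order of 1.45 for N5-C6 at the transition state. The saddle point also carries a synchronicity of 0.62 at the transition state, and the path has a single stage. Over the whole set, the three forming and breaking bonds have made 43% of their change in bond order on average at the transition state. As to where on the path this lies, the blind forecast that the transition state would be central holds: the saddle point is central.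

That leaves your question about the height. A word on the energies beforehand: unless something else is named, an energy here is an electronic energy at M06-2X/def2-TZVP on geometries from B3LYP-D3(BJ)/def2-SVP in the gas phase, and a barrier is counted from the minimum at the reactant end of the path. Between its two ends the step has a reaction energy of 22.6 kcal/mol in electronic energy between the minima at the two ends of the path at M06-2X/def2-TZVP//B3LYP-D3(BJ)/def2-SVP in the gas phase. For the climb to the saddle point the computed result is a barrier in electronic energy above the minimum at the reactant end of the path at M06-2X/def2-TZVP//B3LYP-D3(BJ)/def2-SVP in the gas phase that comes to 92.5 kcal/mol. Against this number, the blind forecast of 49.0 kcal/mol for the barrier in electronic energy above the minimum at the reactant end of the path at M06-2X/def2-TZVP//B3LYP-D3(BJ)/def2-SVP in the gas phase lies 43.5 kcal/mol under the calculated value.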